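The bonds to make and break, by atom label, read off this reaction: `C[Si](C)(C)Oc1cc[c:6](-[c:4]2[n:8][o:1][c:2](=O)[o:7]2)cc1>>C[Si](C)(C)Oc1cc[c:6]([N:8]=[C:4]=[O:7])cc1.O=[C:2]=[O:1]`. The step drawn here, read from left to right, is a loss of carbon dioxide from a dioxazolone to an isocyanate (the Lossen type). To make: C6-N8. To break: C6-C4, N8-O1 and C2-O7.

Reactant: a benzene ring with two groups para to each other. One is a trimethylsilyloxy group, an oxygen on the ring whose silicon carries three methyl groups. The other is the dioxazolone, attached through C6-C4, where C6 is the benzene carbon and C4 the carbon of the heterocycle. The dioxazolone is a five-membered ring; going round it, the atoms are C4, N8, O1, C2 and O7, and then C4 again. C2 carries an exocyclic carbonyl oxygen with no label, and O1 and O7 flank C2. C4 bears the aryl group. N8 and the two ring oxygens bear nothing outside the ring.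

N8-O1 breaks, which separates the nitrogen from O1. C2-O7 breaks, which separates the carbonyl carbon from O7. These two cuts split the ring into two fragments: C2 with O1 and the exocyclic oxygen, and C4 with N8 and O7. O1-C2 rises to a double bond, and the first fragment is carbon dioxide, `O=C=O`. In the second fragment, C4-O7 rises to a double bond. C6-C4 breaks and C6-N8 forms. New in the isocyanate `C[Si](C)(C)Oc1cc[c:6]([N:8]=[C:4]=[O:7])cc1`: C6 now bears N8, and C4 now stands between N8 and O7, double-bonded to each. The trimethylsilyloxy group stays on its benzene carbon, and no bond to it changes.

In this class one molecule passes through the saddle point; level, geometries and harmonic frequencies: B3LYP-D3(BJ)/def2-SVP, gas phase; both barriers count from the reactant at its lowest located minimum. Zero-point energy is what a molecule's vibrations keep at absolute zero; a barrier takes in its change from starting point to saddle point. The barrier goes from 41.3 kcal/mol in electronic energy to 38.1 kcal/mol with zero-point energy: by -3.2 kcal/mol. Over 233 counted reactions of the class: a median of -3.2 kcal/mol, -3.3 kcal/mol to -3.0 kcal/mol for four in five. What to try on a further reaction of the class: take off 3.2 kcal/mol, allow a margin of 0.2 kcal/mol; at least four cases in five stayed inside that. 41.3 kcal/mol less 3.2 kcal/mol leaves 38.1 kcal/mol; computed: 38.1 kcal/mol; the gap, 0.0 kcal/mol, lies inside the margin.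

How often such an estimate holds was counted on some computed cases of the class; for further cases it may hold less often.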